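`[CH2:6]=[S+:9][O-:2].FC(F)[C:7]1=[CH:8]CCC1`

I start with the groups. C7 carries a difluoromethyl group, and C8 beside it carries one hydrogen. Both sit in a five-membered carbon ring, joined by a double bond. On the other partner, C6 is a methylene end bonded to S9, and S9 also bears O2. I write the step down as drawn: `[CH2:6]=[S+:9][O-:2].FC(F)[C:7]1=[CH:8]CCC1>>FC(F)[C@@:7]12CCC[C@@H:8]1[CH2:6][S:9][O:2]2`. Now I read off what must change. C6-C8 is a new bond, and O2-C7 is a new bond. C8-C7 drops to a single bond, and C6-S9 drops to a single bond. The new ring holds O2, C7, C8, C6 and S9, so it has five atoms, and it shares C7 and C8 with the carbon ring.

As drawn, from left to right, this step is a 1,3-dipolar cycloaddition of a sulfine (a thiocarbonyl oxide) to an alkene.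

How hard should this be? The forecaster expected the difluoromethyl group to slow the step by drawing electron density from the alkene. It expected the same group to add to the barrier at the new quaternary centre. The forecaster judged the height of the barrier from these two effects.

And the drive? The forecaster reasoned that the sulfine would be a high-energy partner. It expected two sigma bonds to replace the alkene pi bond and the pi system of the dipole. The forecaster thought the loss of charge separation would add to the drive. It expected the sulfur-oxygen link of the product to be a weak one. The forecaster concluded that the step should be clearly downhill.

Now I need energies, so I fix my terms. What follows is electronic energy at ωB97M-V/def2-TZVP on geometries from B3LYP-D3(BJ)/def2-SVP in the gas phase wherever nothing else is named, with each barrier counted from the separated molecules.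

The calculation gives a 17.2 kcal/mol barrier in electronic energy above the separated molecules at ωB97M-V/def2-TZVP//B3LYP-D3(BJ)/def2-SVP in the gas phase. The blind forecast of 19.0 kcal/mol for the barrier in electronic energy above the separated molecules at ωB97M-V/def2-TZVP//B3LYP-D3(BJ)/def2-SVP in the gas phase came out 1.8 kcal/mol too high, which counts as a hit.

That is one number for one saddle point, and I go through the other kinds of energy in turn. Zero-point energy comes next, and I have an 18.8 kcal/mol barrier in electronic energy with zero-point energy above the separated molecules at ωB97M-V/def2-TZVP//B3LYP-D3(BJ)/def2-SVP in the gas phase. Enthalpy brings an 18.1 kcal/mol barrier in enthalpy above the separated molecules at ωB97M-V/def2-TZVP//B3LYP-D3(BJ)/def2-SVP in the gas phase. Free energy brings a 32.1 kcal/mol barrier in free energy (harmonic, 1 atm) above the separated molecules at ωB97M-V/def2-TZVP//B3LYP-D3(BJ)/def2-SVP in the gas phase. With the low modes handled differently, I have a 32.2 kcal/mol barrier in free energy (low modes after Grimme, 1 atm) above the separated molecules at ωB97M-V/def2-TZVP//B3LYP-D3(BJ)/def2-SVP in the gas phase.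

One more choice remains. The standard state of a dissolved species is the reference concentration at which its free energy is quoted. On that footing I find a 30.2 kcal/mol barrier in free energy (harmonic, 1 M) above the separated molecules at ωB97M-V/def2-TZVP//B3LYP-D3(BJ)/def2-SVP in the gas phase. With the low modes handled the other way, the figure is a 30.3 kcal/mol barrier in free energy (low modes after Grimme, 1 M) above the separated molecules at ωB97M-V/def2-TZVP//B3LYP-D3(BJ)/def2-SVP in the gas phase.

Where does the count begin? The two partners can meet in a complex, and that is a starting point of its own. From there the calculation has a 22.7 kcal/mol barrier in electronic energy above the complex of the two partners at ωB97M-V/def2-TZVP//B3LYP-D3(BJ)/def2-SVP in the gas phase. The same start in free energy brings a 25.8 kcal/mol barrier in free energy (harmonic, 1 M) above the complex of the two partners at ωB97M-V/def2-TZVP//B3LYP-D3(BJ)/def2-SVP in the gas phase. Counted from the complex of the two partners the barrier in electronic energy at B3LYP-D3(BJ)/def2-SVP in the gas phase is 9.9 kcal/mol higher than counted from the separated molecules. The depth of the complex is no sharp number here: in a double-zeta basis close partners borrow each other's basis functions, and that lowers both the complex and the transition state by a few kcal/mol against the separated molecules.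

Where does the step lead? The path ends with a reaction energy in electronic energy between the minima at the two ends of the path at ωB97M-V/def2-TZVP//B3LYP-D3(BJ)/def2-SVP in the gas phase that comes to -33.8 kcal/mol. The geometry level has a reaction energy in electronic energy between the minima at the two ends of the path at B3LYP-D3(BJ)/def2-SVP in the gas phase that comes to -39.8 kcal/mol. The separate molecules have a reaction energy in electronic energy between the separate, relaxed molecules of the two sides at ωB97M-V/def2-TZVP//B3LYP-D3(BJ)/def2-SVP in the gas phase that comes to -41.0 kcal/mol. The blind forecast of -31.0 kcal/mol for the reaction energy in electronic energy between the separate, relaxed molecules of the two sides at ωB97M-V/def2-TZVP//B3LYP-D3(BJ)/def2-SVP in the gas phase came out 10.0 kcal/mol too high.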